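At the reactant end of the path stands a single molecule, `C[CH2:7][C:9](C)(O)[O:2][CH:1](C)C`. Its carbon C9 carries four groups: a methyl group, a hydroxyl group, an ethyl group attached through its methylene carbon C7, and the oxygen O2. That oxygen links C9 to C1, the central carbon of an isopropyl group, and C1 bears the hydrogen H1. The atoms C7 and C1 are thus separated by C9 and O2, and in this structure H1 has its one bond to C1.

The step as drawn is `C[CH2:7][C:9](C)(O)[O:2][CH:1](C)C>>C[C:1](C)=[O+:2][C-:9](C)O.C[CH3:7]`. Reading across the arrow, two bonds break and one forms: C9-C7 breaks, C1-H1 breaks, and C7-H1 is the new bond. The ethyl group leaves C9 and takes H1 with it, which gives ethane, `CC`. The other fragment, `C[C:1](C)=[O+:2][C-:9](C)O`, keeps the methyl and hydroxyl groups on C9 and the two methyl groups on C1, and it is drawn with a formal positive charge on O2 and a formal negative charge on C9.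

The drawn structures state what has to happen across the whole step. They leave several questions open. How high does the path run? Where on the path does the transition state lie? Does H1 leave C1 and arrive at C7 together, or one after the other? These questions belong to the calculation, and its conventions come in here. Barriers are counted from the minimum at the reactant end of the path; unless something else is named they are given in electronic energy, in the gas phase, at B3LYP-D3(BJ)/def2-SVP. Throughout, by bond order is meant the Wiberg bond order in the IAO basis.

Three distances are worth watching: those that join C7 to C9, H1 to C7, and H1 to C1. 50% into the stretch of the path in which the bonds change, the electronic energy at B3LYP-D3(BJ)/def2-SVP in the gas phase stands at 70.0 kcal/mol above the minimum at the reactant end of the path; C7-H1 is 1.72 Å long (bond order 0.15), C9-C7 is 2.46 Å long (0.53), C1-H1 is 1.15 Å long (0.78).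

The next thing to look for is the highest point of the path. The transition state lies at 62% of the stretch of the path in which the bonds change, and judged by how far the bond changes have come, the transition state is late. The climb to that saddle point comes out as a barrier of 81.7 kcal/mol in electronic energy above the minimum at the reactant end of the path at B3LYP-D3(BJ)/def2-SVP in the gas phase. Beside it stands a barrier of 92.8 kcal/mol in electronic energy above the minimum at the reactant end of the path at ωB97M-V/def2-TZVP//B3LYP-D3(BJ)/def2-SVP in the gas phase.

Now the hydrogen, which has two bonds in play. Along the path C1-H1 and C7-H1 change together. In numbers, C1-H1 is half changed at 61% of the stretch of the path in which the bonds change, and C7-H1 is half changed at 61% of that stretch. For the remaining bond of the three, C9-C7 is half changed at 53% of that stretch.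

Beyond the saddle point, the place to look is a point close to the limit of the stretch, with the same three distances in view. 98% into the stretch of the path in which the bonds change, the electronic energy at B3LYP-D3(BJ)/def2-SVP in the gas phase stands at 70.7 kcal/mol above the minimum at the reactant end of the path; C7-H1 is 1.11 Å long (bond order 0.88), C9-C7 is 2.85 Å long (0.04), C1-H1 is 1.94 Å long (0.08). At 98% of that stretch the path is not yet at its end: the energy there lies 8.4 kcal/mol above the minimum at the product end of the path. The step as a whole carries a reaction energy of 62.3 kcal/mol in electronic energy between the minima at the two ends of the path at B3LYP-D3(BJ)/def2-SVP in the gas phase. On the same geometries the more reliable ωB97M-V/def2-TZVP gives this step a reaction energy of +73.7 kcal/mol.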